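`O=[N+]([O-])c1cccc(-[n:1]2[n:9][n:4][c:6](-c3ccccc3)[n:3]2)c1`

What happens to the ring of this aryl tetrazole, and how high is the barrier on the way?

Let us begin with the groups on the ring. The ring has five atoms, four nitrogens and one carbon. N1 carries a phenyl ring with a nitro group meta to the point of attachment. C6, the one ring carbon, carries an unsubstituted phenyl ring. N3, N9 and N4 carry no group at all. Now walk around the ring: N1 is bonded to N9 and N3, N9 is also bonded to N4, and C6 closes the circuit by its bonds to N4 and N3. So the two aryl-bearing atoms are not neighbours, and N3 is the one atom between them on the short side.

The reaction as drawn is `O=[N+]([O-])c1cccc(-[n:1]2[n:9][n:4][c:6](-c3ccccc3)[n:3]2)c1>>O=[N+]([O-])c1cccc([N-:1][N+:3]#[C:6]c2ccccc2)c1.[N:9]#[N:4]`.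

Read the two sides against each other. One molecule goes in and two come out. On the right stands a diatomic molecule made of N9 and N4 alone, so these two atoms have left the ring. For that, two ring bonds must break: C6-N4 and N1-N9. The three atoms that remain, N1, N3 and C6, form an open chain, a nitrile imine. N1 is drawn with a formal negative charge and N3 with a formal positive charge, and C6-N3 is drawn as a triple bond. N9-N4 is drawn as a triple bond too. Both aryl groups stay on the atoms that carried them in the ring, and the nitro group takes part in none of the bond changes.

How high is the pass between the closed ring and this pair of products?

Energies are electronic, at B3LYP-D3(BJ)/def2-SVP; the barrier is counted from the minimum at the reactant end of the path; each number in a solvent rests on single points at the gas-phase geometries and is set against the gas phase; 0.5 kcal/mol or less counts as about the same.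

In the calculation, the ring opening has a barrier of 36.4 kcal/mol in the gas phase.

In the conductor-like model acetonitrile raises the barrier by 1.6 kcal/mol and toluene raises it by 0.9 kcal/mol.

In SMD acetonitrile raises the barrier by 2.8 kcal/mol and toluene raises it by 1.7 kcal/mol.

For acetonitrile SMD leaves the barrier 1.2 kcal/mol above the conductor-like model's, the larger of the two gaps between the models.

Charges are IAO charges.

The labelled atoms are the five ring atoms as drawn, N1, N9, N4, C6 and N3: C6-N4 and N1-N9 break at them, and C6-N3 and N9-N4 become triple bonds.

The labelled atoms bear 0.50 e less charge, whatever its sign, at the transition state than at the reactant end of the path.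

In every 100 steps computed alike whose labelled atoms bear over 0.10 e less charge, signs aside, at the transition state, acetonitrile in the conductor-like model lowers the barrier in 31, raises it in 34 and leaves it about the same in 35: this step belongs to the 34 with the higher barrier; in SMD acetonitrile raises this step's barrier.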